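Let us start with what the drawing shows. The alkene `C/[CH:7]=[CH:1]\C` has a methyl group and a hydrogen on each of its two double-bond carbons, C7 and C1. Its partner `N[O:5][CH:4]=O` is a formyl group whose carbon C4 carries a doubly bonded oxygen, a hydrogen and the oxygen O5, and O5 in turn carries an amino group. In the product `C[C@H:7]([CH:4]=O)[C@@H:1](C)[O:5]N` the formyl carbon sits on C7 and the aminooxy group sits on C1.

So we can write the bookkeeping on the board. C7-C4 forms, C1-O5 forms, and C4-O5 breaks. C1-C7 drops to a single bond. The reacting atoms C7, C1, O5 and C4 make a ring of four atoms at the transition state.

What would one expect from the structures alone? The forecaster reasoned that C4 is the electrophilic site and that the alkene would attack it with C7. It reasoned that positive character would then build on C1, with the methyl group there expected to stabilise it. Only afterwards should O5 swing over and close onto C1, so C7-C4 was expected to change before C1-O5. The forecaster argued that the carbonyl must give up its conjugation and that both alkene carbons must rehybridise before the new bonds pay back, so the transition state should sit late. The forecaster pictured the closing of O5 onto C1 as a distinct second phase, so the path should run in two stages. For the height, the forecaster thought that a small uncatalysed cycle of this kind would be governed by orbital mismatch, and it reasoned that the overall energy change would matter little.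

Now we walk the path from the reactant end. Two conventions before any value goes on the board. On energies, barriers are counted from the complex of the two partners; unless something else is named they are given in electronic energy, in the gas phase, at B3LYP-D3(BJ)/def2-SVP. On bonding, the bond orders are of Wiberg's kind, in the IAO basis and the charges are IAO charges.

We look at the four ring atoms near the start of the stretch: at 2% of the stretch of the path in which the bonds change the electronic energy at B3LYP-D3(BJ)/def2-SVP in the gas phase is 21.5 kcal/mol above the complex of the two partners, with C7-C4 at 2.29 Å (bond order 0.09), C1-O5 at 2.45 Å (0.01), C4-O5 at 1.37 Å (1.04).

Where is the top of the climb? The calculation places a 48.0 kcal/mol barrier in electronic energy above the complex of the two partners at B3LYP-D3(BJ)/def2-SVP in the gas phase. With the second functional on the same geometry we obtain a 52.9 kcal/mol barrier in electronic energy above the complex of the two partners at ωB97M-V/def2-TZVP//B3LYP-D3(BJ)/def2-SVP in the gas phase. Regarding the height, the blind forecast of 48.0 kcal/mol for the barrier in electronic energy above the complex of the two partners at B3LYP-D3(BJ)/def2-SVP in the gas phase was exactly right, which counts as a hit.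

Next question: where along the bond changes does that top lie? In the calculation, the transition state comes at 36% of the stretch of the path in which the bonds change. The blind forecast that the transition state would be late does not hold: judged by how far the bond changes have come, the transition state is central.

Then the sequence of the two new bonds, which we can ask of each bond separately. For the carbon-carbon bond, C7-C4 reaches half of its change at 31% of the stretch of the path in which the bonds change. For the carbon-oxygen bond that closes the product, C1-O5 reaches half of its change at 51% of that stretch. Turning to the sequence itself: the blind forecast that C7-C4 would change before C1-O5 along the path holds: along the path C1-O5 lags behind C7-C4.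

What about the overall shape of the profile? The forecast that the path would run in two stages does not hold: the path has a single stage.

Finally we look at the same three distances at the product end, where the formyl group and the aminooxy group have their new places: at 99% of the stretch of the path in which the bonds change the electronic energy at B3LYP-D3(BJ)/def2-SVP in the gas phase is 7.2 kcal/mol above the complex of the two partners, with C7-C4 at 1.54 Å (bond order 0.95), C1-O5 at 1.47 Å (0.90), C4-O5 at 2.18 Å (0.12).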